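A synthetic chemist handed this step starts where the forecaster started. The forecaster could see the structures, the bonds that change, the level, the medium and what was asked, and it could see no number from the calculation. The drawing is all there is to go on: `CCOc1ccc[n:4]c1.C=CC[CH2:2][Br:5]>>C=CC[CH2:2][n+:4]1cccc(OCC)c1.[Br-:5]`.

The step drawn here, read from left to right, is a Menshutkin-type alkylation of an azine at nitrogen by an alkyl halide.

Partner A is `CCOc1ccc[n:4]c1`, which bears N4, and partner B is `C=CC[CH2:2][Br:5]`, which bears C2 and Br5. Partner A has a six-membered ring with one nitrogen. The ethoxy group sits on a ring carbon, with one ring carbon between it and the nitrogen. Partner B is a four-carbon chain with bromine at one end and a double bond at the other, and one methylene separates C2 from that double bond. On the right of the arrow, N4-C2 is a new bond and C2-Br5 is lost. The ring nitrogen now carries a formal positive charge, and the bromine has left as bromide with a formal negative charge.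

The forecaster pictured the ring nitrogen attacking C2 from the back and pushing bromide out. It reasoned that the ethoxy group would leave N4 slightly less eager to attack than the nitrogen of an unsubstituted ring. The forecaster thought the double bond would give C2 little help. It also judged that C2 would behave like the end of a plain alkyl chain, with bromide expected to be a good leaving group. The forecaster concluded that the step should cost what an ordinary alkylation of such a ring by a primary bromide would cost, and it put a figure on that barrier. For the geometry, the forecaster reasoned that charge separation would have to develop before bromide could leave. It expected N4-C2 to be well contracted from a mere contact and C2-Br5 to be clearly stretched. The forecaster concluded that both partial bonds would be about equally developed and that the transition state would be central.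

Now to the calculation. Unless something else is named, an energy here is a free energy (low modes after Grimme, 1 M) at ωB97M-V/def2-TZVP on geometries from B3LYP-D3(BJ)/ma-def2-SVP (with p functions on hydrogen) in a conductor-like polarizable continuum model of acetonitrile, and a barrier is counted from the complex of the two partners; the geometries were optimised in that medium too.

How high is the climb to the saddle point? On the geometries optimised at B3LYP-D3(BJ)/ma-def2-SVP (with p functions on hydrogen), the saddle point's and those of the minima on both sides, the barrier in free energy (low modes after Grimme, 1 M) above the complex of the two partners in a conductor-like polarizable continuum model of acetonitrile comes to 15.6 kcal/mol at B3LYP-D3(BJ)/ma-def2-SVP (with p functions on hydrogen), 15.9 kcal/mol at B3LYP-D3(BJ)/def2-TZVP, 18.4 kcal/mol at PBE0-D3(BJ)/def2-TZVP, 21.0 kcal/mol at ωB97X-D/def2-TZVP and 20.2 kcal/mol at ωB97M-V/def2-TZVP. The blind forecast of 22.5 kcal/mol for the barrier in free energy (low modes after Grimme, 1 M) above the complex of the two partners at ωB97M-V/def2-TZVP//B3LYP-D3(BJ)/ma-def2-SVP (with p functions on hydrogen) in a conductor-like polarizable continuum model of acetonitrile lies 2.3 kcal/mol over the calculated value.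

Over the whole step the calculation has a -19.0 kcal/mol reaction energy in free energy (low modes after Grimme, 1 M) between the minima at the two ends of the path at ωB97M-V/def2-TZVP//B3LYP-D3(BJ)/ma-def2-SVP (with p functions on hydrogen) in a conductor-like polarizable continuum model of acetonitrile. For the frontier orbitals of the two partners, the gap from the HOMO of partner A to the LUMO of partner B at B3LYP-D3(BJ)/ma-def2-SVP (with p functions on hydrogen), 6.1 eV, and the gap from the HOMO of partner B to the LUMO of partner A at B3LYP-D3(BJ)/ma-def2-SVP (with p functions on hydrogen), 6.2 eV, are about the same.

What does the saddle point look like? Start with the bond that has to break. Partner B begins with C2-Br5 at 1.99 Å at the reactant end of the path. The optimised saddle point has C2-Br5 at 2.46 Å at the transition state. The forecast of 2.45 Å for C2-Br5 is 0.01 Å shorter than the calculated value and counts as a hit.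

Next comes the new bond. The path finishes with N4-C2 at 1.48 Å at the product end of the path. The saddle point has N4-C2 at 2.24 Å at the transition state. The forecast of 2.05 Å for N4-C2 is 0.19 Å shorter than the calculated value.

The three reacting atoms make an angle N4-C2-Br5 of 163° at the transition state.

Distances are only part of what a chemist wants to know, so the electrons come next. By bond order is meant the Wiberg bond order in the IAO basis, by charge the IAO charge, at B3LYP-D3(BJ)/ma-def2-SVP (with p functions on hydrogen). For the ring nitrogen the calculation sets a charge of -0.32 e on N4 at the reactant end of the path beside a charge of -0.19 e on N4 at the transition state. For the reacting carbon it sets a charge of -0.24 e on C2 at the reactant end of the path beside a charge of -0.08 e on C2 at the transition state. For the bromine it sets a charge of -0.15 e on Br5 at the reactant end of the path beside a charge of -0.60 e on Br5 at the transition state.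

How far has each bond come? The saddle point carries N4-C2 with a bond order of 0.27 and C2-Br5 with a bond order of 0.51. N4-C2 stands at 29% of its change in bond order, and C2-Br5 stands at 46% of its change in bond order. On average the two forming and breaking bonds stand at 38% of their change in bond order. As for the overall look of the saddle point, the blind forecast that the transition state would be central does not hold: this is an early transition state.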